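`C1CC1[N+:8](=[CH2:10])[CH-:7]/[CH:4]=[CH:1]\[CH3:9]`

What sits at the reacting atoms as drawn? C9 is a methyl group holding H9, C10 is a methylene end, and a cyclopropyl ring stands on N8. The step is drawn as `C1CC1[N+:8](=[CH2:10])[CH-:7]/[CH:4]=[CH:1]\[CH3:9]>>C1CC1[N:8]([CH3:10])/[CH:7]=[CH:4]\[CH:1]=[CH2:9]`.

As drawn, from left to right, this step is a [1,6] shift of hydrogen from a methyl group, cis to the dipole on the far carbon of the vinyl group, to the methylene end of a vinyl azomethine ylide, giving an N-methyl-1-aminodiene.

What is each molecule? The reactant, `[CH2:10]=[N+:8]([CH-:7]/[CH:4]=[CH:1]\[CH3:9])C1CC1`, bears a formal positive charge on N8 and a formal negative charge on C7. The product, `[CH2:9]=[CH:1]/[CH:4]=[CH:7]\[N:8]([CH3:10])C1CC1`, bears no formal charge. The chain between the two carbons that exchange H9 runs from C9 through C1, C4, C7 and N8 to C10.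

Which bonds to hydrogen change? One forms and one breaks: the new bond is H9-C10, and H9-C9 is lost.

What becomes of the drawn double and single bonds along the chain? N8-C10 drops to a single bond, and C1-C4 drops to a single bond. C4-C7 rises to a double bond, drawn cis, and C9-C1 rises to a double bond. On the product side C10 is a methyl group on N8, and C9 is the methylene end of the diene.

Both reaction energies are taken between the reactant and the product, each at its lowest located minimum, the reactant side's energy being taken off the product side's; throughout this class one molecule becomes another; geometries, harmonic frequencies and energies are all computed at B3LYP-D3(BJ)/def2-SVP in the gas phase; each species counts as an ideal gas at 1 atm, 298.15 K; what is called the entropy term is minus the temperature times the change of entropy: plus where entropy is lost, minus where it is gained.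

This step's reaction energy is -24.0 kcal/mol in electronic energy and -22.4 kcal/mol in free energy: a correction of +1.6 kcal/mol.

As many molecules come out as went in, so free motion is neither won nor lost to speak of: the entropy term alone comes to +0.7 kcal/mol; zero-point energy and thermal enthalpy account for the other +0.9 kcal/mol of the correction.

Class aside, over 17,607 computed steps in which one molecule becomes another, none larger than 26 non-hydrogen atoms, the median of the corrections is +0.1 kcal/mol and four in five fall between -1.6 kcal/mol and +3.1 kcal/mol; where no class is known, the rule by the count of molecules adds nothing to the electronic reaction energy; keep a margin of 3.0 kcal/mol.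

For the 127 steps counted in this class alone the correction has a median of +1.4 kcal/mol and spans +0.3 kcal/mol to +2.5 kcal/mol in four cases of five; the step told here stands inside that range.

With the class known, add 1.4 kcal/mol to a further step's electronic reaction energy to get the one in free energy, with a margin of 1.1 kcal/mol, and at least four in five of the counted corrections lie that near the median; such a margin covers the correction alone and says nothing of how accurate either reaction energy is; a class whose margin is over half of its median (1.1 kcal/mol on 1.4 kcal/mol) settles the correction's sign in four cases of five and leaves its size between +0.3 kcal/mol and +2.5 kcal/mol: the sign carries over, the amount does not.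

Worked on this step, the rule by the count of molecules keeps -24.0 kcal/mol; the calculation has -22.4 kcal/mol; the two lie 1.6 kcal/mol apart, inside the count's margin of 3.0 kcal/mol.

The class's rule on this step: -24.0 kcal/mol plus 1.4 kcal/mol gives -22.6 kcal/mol, which lies 0.2 kcal/mol from the computed -22.4 kcal/mol, inside the class's margin of 1.1 kcal/mol; on this step the class's rule is the closer of the two.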